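Groups at the reacting atoms, straight from the drawing `Cl[C:8]([CH:2]=[CH2:9])=[CH2:1].N#C[C:5]#[C:6]C#N>>N#C[C:5]1=[C:6](C#N)[CH2:1][C:8](Cl)=[CH:2][CH2:9]1`: a chlorine on C8, a cyano group on each of C5 and C6, hydrogen alone on C1, C2 and C9.

The step drawn here, read from left to right, is a Diels-Alder reaction with an alkyne as the dienophile.

Note to self on the partners. The diene `[CH2:9]=[CH:2][C:8](=[CH2:1])Cl` is a chain of four carbons, C1, C8, C2, C9, with double bonds C8-C1 and C9-C2 and the single bond C2-C8 between them. C1 and C9 are its methylene ends, with two hydrogens each. C2 carries one hydrogen. C8 carries the chlorine and no hydrogen, so the two ends of the chain differ: C1 sits next to the chlorine-bearing carbon, C9 next to C2. The alkyne `N#C[C:5]#[C:6]C#N` has C5 and C6 joined by the triple bond, and each of these carbons carries a cyano group, so its two ends are alike as drawn. Pairing C1 with C6 and C9 with C5, or the other way round, gives one and the same product.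

Now the bonds. Two bonds form: C9-C5 and C1-C6. C8-C1 drops to a single bond. C9-C2 drops to a single bond. C2-C8 rises to a double bond. C5-C6 is drawn as a triple bond in the alkyne and as a double bond in the product. At the saddle point the reacting atoms form a ring of six atoms.

The product `N#C[C:5]1=[C:6](C#N)[CH2:1][C:8](Cl)=[CH:2][CH2:9]1` is a six-membered carbon ring, new in this step. C1 and C9 are its two methylene links, each now bonded to a former alkyne carbon, and the chlorine and the two cyano groups stay on the ring's two double bonds.

Both barriers are electronic energies in the gas phase, counted from the separated molecules, on geometries from B3LYP-D3(BJ)/def2-SVP. At B3LYP/def2-SVP this step's barrier is 20.8 kcal/mol, at B3LYP-D3(BJ)/def2-SVP 12.6 kcal/mol: a move by -8.2 kcal/mol. Among the 78 steps of its class computed alike the median move is -8.5 kcal/mol; between -9.8 kcal/mol and -7.3 kcal/mol lie eight of ten: this step lies inside that span. The barrier at B3LYP/def2-SVP with the class's median added came within 1.3 kcal/mol of the barrier at B3LYP-D3(BJ)/def2-SVP in eight of ten or more of these steps: allow for as much on a next step of the class. For this step too the sum came within the allowance: 12.3 kcal/mol, 0.3 kcal/mol from its barrier at B3LYP-D3(BJ)/def2-SVP; with nothing added the two barriers lie 8.2 kcal/mol apart; this step is one of the 78 steps counted.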